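`Fc1ccc([C:4]#[N+:3][O-:1])cc1.C[C:8](Br)=[CH2:5]`

Both reactions start from the same molecule, `Fc1ccc([C:4]#[N+:3][O-:1])cc1`, and both join its chain of C4, N3 and O1 to the two carbons of a double bond, C5 and C8. Each alkene partner has a methylene end at C5 and a methyl group on C8. In each reaction C4-C5 and O1-C8 form, C5-C8 drops to a single bond, C4-N3 drops to a double bond, and a five-membered ring closes.

One group differs. The second substituent on C8 is a bromine atom in the bromo member, `[CH2:5]=[C:8](C)Br`, and a methyl group in the methyl member, `[CH2:5]=[C:8](C)C`. C8 is itself a reacting atom: it gains the bond to O1. The change therefore sits directly on an atom that gains a bond. What does it do to the barrier, and what does it do to each new bond at the transition state?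

The barrier comes before the bonds. Throughout, barriers are counted from the separated molecules; unless something else is named they are given in electronic energy, in the gas phase, at ωB97M-V/def2-TZVP//B3LYP-D3(BJ)/def2-SVP. From the methyl member to the bromo member the barrier in electronic energy above the separated molecules at ωB97M-V/def2-TZVP//B3LYP-D3(BJ)/def2-SVP in the gas phase goes up by 1.8 kcal/mol, from 13.1 kcal/mol to 14.9 kcal/mol.

Now the two transition states. The group stands on C8. The bond to ask about next is O1-C8, and then C4-C5 at the other side of the ring. How far has each bond come? By bond order is meant the Wiberg bond order in the IAO basis, at B3LYP-D3(BJ)/def2-SVP. The two members are about the same in the O1-C8 distance, the share of its change in bond order that C4-C5 has made and the share of its change in bond order that O1-C8 has made, all at the transition state.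

And the distances themselves? The optimised structures have 2.19 Å for C4-C5 and 2.40 Å for O1-C8 at the transition state of the bromo member, against 2.23 Å for C4-C5 and 2.43 Å for O1-C8 at the transition state of the methyl member. For the bond at C5, C4-C5 at the transition state of the bromo member, 2.19 Å, is shorter than that bond at the transition state of the methyl member, 2.23 Å.

Where do the two saddle points stand on the path? The transition state is early in both members.

Where does each step end? The products are `C[C@@]1(Br)CC(c2ccc(F)cc2)=NO1` and `CC1(C)CC(c2ccc(F)cc2)=NO1`, and the reaction energy in electronic energy between the separate, relaxed molecules of the two sides at ωB97M-V/def2-TZVP//B3LYP-D3(BJ)/def2-SVP in the gas phase for the methyl member, -52.7 kcal/mol, is higher than that for the bromo member, -53.9 kcal/mol.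

How far does the effect on the barrier hang on the method? The barrier in electronic energy above the separated molecules at B3LYP-D3(BJ)/def2-SVP in the gas phase for the methyl member, 8.2 kcal/mol, is lower than that for the bromo member, 9.9 kcal/mol.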